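Which bonds have to be made and broken to get from the left side to the right side of `C1CCC([C:3]2=[CH:2][CH:4]=[CH:6][CH2:7][S:9]2)C1>>C1CCC([C:3](=[S:9])/[CH:2]=[CH:4]\[CH:6]=[CH2:7])C1`?

S9-C7 has to break, and no two atoms that stand apart on the left are joined on the right. As drawn, from left to right, this step is a six-electron ring opening of a 2H-thiopyran, in which the bond from sulfur to the saturated ring carbon breaks, to an open-chain thiocarbonyl compound with a cis middle double bond.

The reactant is a six-membered ring of one sulfur and five carbons, with two carbon-carbon double bonds in it. By its labels the ring reads S9, C3, C2, C4, C6, C7 and back to S9, and the double bonds are C2-C3 and C6-C4. C3 carries the cyclopentyl group, C2, C4 and C6 carry one hydrogen each, and C7 is a methylene carbon bonded to S9 and C6.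

The product is an open chain of the carbons C3, C2, C4, C6 and C7. S9 is bonded to C3 alone, and C3 has C2 and the cyclopentyl group as its other two neighbours. C7 is a methylene end, bonded to C6 alone. S9-C3 rises to a double bond, C7-C6 rises to a double bond, and C4-C2 rises to a double bond. C2-C3 drops to a single bond, and C6-C4 drops to a single bond.

The two levels differ in how the energy is computed, not in the structures: the geometries are those of B3LYP-D3(BJ)/def2-SVP; each reaction energy is taken between the reactant and the product, each at its lowest located minimum; the comparison is of electronic energies in the gas phase. For this step the calculation gives a reaction energy of 14.2 kcal/mol at B3LYP/def2-SVP and of 15.6 kcal/mol at B3LYP-D3(BJ)/def2-SVP: a shift of +1.4 kcal/mol. Among the 290 steps counted for this class, the median shift is +2.7 kcal/mol, with eight of ten between +1.4 kcal/mol and +4.0 kcal/mol; this step is among those counted and lies at the lower end of that span. For a further step of this class, the reaction energy at B3LYP-D3(BJ)/def2-SVP is estimated as the one at B3LYP/def2-SVP plus 2.7 kcal/mol, with a margin of 1.3 kcal/mol (how far that span reaches from its median); the margin tells how well the one level can stand in for the other in this class, not how accurate either is. For this step the rule yields 14.2 kcal/mol plus 2.7 kcal/mol, that is 16.9 kcal/mol; at B3LYP-D3(BJ)/def2-SVP the calculation gives 15.6 kcal/mol; the two values lie 1.3 kcal/mol apart, inside the margin.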